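How far along its path does the saddle point of this step lie, and where does that place it among the steps of its class?

At the reactant end of the path, before any bond has started to change, the two molecules are still separate, and the whole step as drawn reads `CC[C:2](=[C:7]=[O:6])[C:9](C)=[O:8].C[C:5]#[CH:1]>>CC[c:2]1[c:7](=[O:6])[c:5](C)[cH:1][o:8][c:9]1C`. As drawn, from left to right, this step is a [4+2] cycloaddition of an alpha-oxoketene with an alkyne to a 4H-pyran-4-one.

The oxoketene is `CC[C:2](=[C:7]=[O:6])[C:9](C)=[O:8]`. Its ketene unit is a chain of three atoms: C2 is doubly bonded to C7, and C7 is doubly bonded to O6. C7 bears no other group. C2 bears an ethyl group and is also bonded to C9, the carbonyl carbon of an acetyl group. C9 carries a methyl group and is doubly bonded to O8. Reading along the molecule gives the four atoms O8, C9, C2 and C7, and the two ends of that stretch are the atoms that react with the alkyne.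

The alkyne is `C[C:5]#[CH:1]`, which is propyne. C1 and C5 share the triple bond. C1 is the terminal carbon and bears a hydrogen atom, while C5 bears a methyl group.

Two bonds form in this step. O8-C1 joins the acetyl oxygen to the hydrogen-bearing end of the alkyne. C7-C5 joins the ketene carbon to the methyl-bearing end of the alkyne. No bond breaks as drawn, but four others change their drawn order. C1-C5 drops to a double bond. O8-C9 drops to a single bond. C2-C7 drops to a single bond. C9-C2 rises to a double bond.

The product is `CC[c:2]1[c:7](=[O:6])[c:5](C)[cH:1][o:8][c:9]1C`, a molecule with a six-membered ring. Going round that ring, the atoms are O8, C1, C5, C7, C2 and C9. O8 is now the ring oxygen, with C1 on one side and C9 on the other. C1 keeps its hydrogen atom and C5 keeps its methyl group. C7 is the ring carbonyl carbon and bears O6. C2 keeps its ethyl group, and C9 keeps its methyl group. Of the five ring carbon atoms that were the reacting ends and their neighbours, C1 is thus the one with a hydrogen atom on it, and C7 is the only other one with no carbon substituent outside the ring.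

How far a bond has come means the share that it has made of its change in Wiberg bond order between the path's two ends; energies are electronic, at B3LYP-D3(BJ)/def2-SVP, in the gas phase, counted from the complex of the two partners. The barrier comes to 22.8 kcal/mol, the reaction energy to -60.9 kcal/mol. At the saddle point O8-C1 measures 2.18 Å (bond order 0.20) and C7-C5 measures 2.09 Å (bond order 0.33). The 286 steps of its class, computed alike, have a median of 24% for how far the two forming bonds have come at the saddle point, and eight of ten lie between 15% and 27%; here it is 25% on the mean: this step lies inside that span. Halved at the median of their reaction energies, -58.4 kcal/mol, these steps show a median of 23% at the saddle points of the more downhill half and of 25% in the other half: in this class the bonds have come less far at the saddle points of the more downhill steps; this step is of the more downhill half. Beside two other classes computed alike, from the most downhill on, each with its median reaction energy and the median of how far the bonds have come at its saddle points: this step's class, 286 steps: -58.4 kcal/mol, 24%; a [3,3]-sigmatropic rearrangement of an allylic imidate to an amide (the Overman type), 127 steps: -20.0 kcal/mol, 45%; an ester pyrolysis (syn elimination of an acid from a carboxylic or carbonic ester), 217 steps: +8.8 kcal/mol, 53%. Over the steps of this step's class the bond in O8-C1's place is the further along at the saddle point in 0 of every 100, the one in C7-C5's place in 66; in 34 the two are level or no call can be made; for this step no call can be made. Within 9 points of the median of this step's class: there lie eight of ten or more of its steps, and so much a next step of the class has to allow for; less far the more downhill that next step is.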